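Notes to self on this allyl shift. Both paths leave from one reactant, reach one product and share a single drawn reaction: `C[N+:2]([B-:6](F)(F)[CH2:9][C:4](c1cc(F)cc(F)c1)=[CH2:8])=[CH2:1]>>C[N:2]([B:6](F)F)[CH2:1][CH2:8][C:4](c1cc(F)cc(F)c1)=[CH2:9]`.

Reading the left side: B6 carries two fluorines and the carbon C9, and it is bonded to N2. N2 carries a methyl group and is double bonded to the methylene carbon C1, with a formal plus on nitrogen and a formal minus on boron. C9 is joined to C4, which carries the aryl ring with its two fluorines and a double bond to the methylene end C8.

Reading across to the right side: one bond forms, C8-C1, and one breaks, C9-B6. C4-C9 rises to a double bond, C8-C4 drops to a single bond, and N2-C1 drops to a single bond. Going round from C1 through N2, B6, C9, C4 and C8 and back to C1, the reacting atoms make a ring of six atoms at the transition state.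

The bonds give no fork, then. The fork is in the name: one path goes over the chair, the other over the boat, with those six atoms lying roughly as in the chair form or the boat form of cyclohexane. Open points to work through: how far have C8-C1 and C9-B6 come at each saddle point, how high is each barrier, and what sets the two transition states apart?

A note on terms: bond orders are Wiberg bond orders in the IAO basis, at B3LYP-D3(BJ)/def2-SVP.

Chair path now. Its saddle point has lengths of 2.13 Å for C8-C1 and 1.77 Å for C9-B6 at the transition state of the allyl shift over the chair path, with a synchronicity of 0.76 at the transition state of the allyl shift over the chair path. As for progress, the two forming and breaking bonds have made 32% of their change in bond order on average at the transition state of the allyl shift over the chair path.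

Boat path next. Its saddle point has lengths of 2.11 Å for C8-C1 and 1.86 Å for C9-B6 at the transition state of the allyl shift over the boat path, with a synchronicity of 0.87 at the transition state of the allyl shift over the boat path. Here the two forming and breaking bonds have made 41% of their change in bond order on average at the transition state of the allyl shift over the boat path.

On to the energies. What follows is electronic energy at ωB97M-V/def2-TZVP on geometries from B3LYP-D3(BJ)/def2-SVP in the gas phase, with each barrier counted from the reactant at its lowest located minimum, wherever nothing else is named.

Both paths end at one product, and in the calculation the reaction energy in electronic energy between the reactant and the product, each at its lowest located minimum at ωB97M-V/def2-TZVP//B3LYP-D3(BJ)/def2-SVP in the gas phase on the allyl shift over the chair path, -24.2 kcal/mol, and that on the allyl shift over the boat path, -24.2 kcal/mol, are about the same.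

For the two saddle points, going from the allyl shift over the chair path to the allyl shift over the boat path raises the barrier in electronic energy above the reactant at its lowest located minimum at ωB97M-V/def2-TZVP//B3LYP-D3(BJ)/def2-SVP in the gas phase by 8.0 kcal/mol, from 9.5 kcal/mol to 17.5 kcal/mol.

The verdict on these two: the allyl shift over the chair path is favoured over the allyl shift over the boat path, of the paths computed.

A second pair of barriers belongs in these notes too: the barrier in electronic energy above the reactant at its lowest located minimum at B3LYP-D3(BJ)/def2-SVP in the gas phase on the allyl shift over the boat path, 12.7 kcal/mol, is higher than that on the allyl shift over the chair path, 5.2 kcal/mol.

Now the two transition states side by side, one question at a time. How far along is each, on average? The mean share of their change in bond order that the two forming and breaking bonds have made at the transition state of the allyl shift over the chair path, 32%, is smaller than that at the transition state of the allyl shift over the boat path, 41%.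

Where does each sit on its path? The transition state of the allyl shift over the chair path is early, and the transition state of the allyl shift over the boat path is central.

How evenly do the two bonds change? The synchronicity at the transition state of the allyl shift over the boat path, 0.87, is larger than that at the transition state of the allyl shift over the chair path, 0.76.

Within the chair saddle point, which bond has come further? At the transition state of the allyl shift over the chair path, C8-C1 is further along than C9-B6.

Then the lengths, bond by bond. For the forming bond, C8-C1 at the transition state of the allyl shift over the chair path, 2.13 Å, and that bond at the transition state of the allyl shift over the boat path, 2.11 Å, are about the same.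

For the breaking bond, C9-B6 at the transition state of the allyl shift over the boat path, 1.86 Å, is longer than that bond at the transition state of the allyl shift over the chair path, 1.77 Å.

Does the C9-B6 distance at the transition state go along with the barrier here?

In this pair the lower barrier in electronic energy above the reactant at its lowest located minimum at ωB97M-V/def2-TZVP//B3LYP-D3(BJ)/def2-SVP in the gas phase goes with the shorter C9-B6 distance at the transition state.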